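Here is today's step, and I want you to read it from the structures: `FC(F)(F)[C:1]1=[C:2](c2ccccc2Cl)[CH2:9][N:8]=[N:3][CH2:6]1>>FC(F)(F)[C:1]([C:2](c1ccccc1Cl)=[CH2:9])=[CH2:6].[N:8]#[N:3]`. On seeing these structures the forecaster thought at once of dinitrogen as an exceptionally stable product, and it reasoned that the driving force should be large. The forecaster expected the diene to gain conjugation with the aryl ring on C2.

As drawn, from left to right, this step is a retro-Diels-Alder loss of dinitrogen from a 3,6-dihydropyridazine to a diene.

What can you read off the drawing? The reactant is a six-membered ring. C1 carries the trifluoromethyl group and C2 carries the aryl ring, and a double bond joins those two atoms. C6 and C9 are methylene ends, and a double bond joins N3 and N8. The two bonds that break are C6-N3 and C9-N8. C9-C2 and C1-C6 each rise to a double bond, N3-N8 rises to a triple bond, and C2-C1 drops to a single bond.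

So what would you guess for the transition state? The forecaster concluded that so large a driving force should make it early. Both carbon-nitrogen bonds should then be stretched only moderately at that point. The forecaster expected the aryl group on C2 to delocalize the developing pi character, so C9-N8 should run slightly ahead and be a little longer. The trifluoromethyl group on C1 was thought to offer no comparable delocalization, so C6-N3 should lag slightly.

And the barrier? The forecaster reasoned that unsubstituted rings of this size should lose dinitrogen under mild heating. It judged that the aryl and trifluoromethyl groups should lower that figure slightly. It thought the functional should give a somewhat firm barrier.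

Now to the calculation, and to the bonds that break. For the aryl side of the ring the calculation has a C9-N8 distance of 1.50 Å at the reactant end of the path and a C9-N8 distance of 1.83 Å at the transition state. The forecast of 2.18 Å for C9-N8 is 0.35 Å longer than the calculated value. On the trifluoromethyl side the optimised structures show a C6-N3 distance of 1.51 Å at the reactant end of the path and a C6-N3 distance of 1.85 Å at the transition state. The forecast of 2.12 Å for C6-N3 is 0.27 Å longer than the calculated value. Set side by side, C9-N8 at the transition state, 1.83 Å, and C6-N3, 1.85 Å, are about the same.

Next, the electrons. Bond orders are Wiberg bond orders in the IAO basis and charges are IAO charges, at B3LYP-D3(BJ)/def2-SVP. What does the carbon framework look like at the transition state? It has a bond order of 1.28 for C9-C2 at the transition state, a bond order of 1.29 for C1-C6 and a bond order of 1.46 for C2-C1. The departing pair of nitrogen atoms has a bond order of 2.38 for N3-N8.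

How far have the two breaking bonds come? The bond order of C9-N8 at the transition state, 0.57, and that of C6-N3, 0.56, are about the same. In terms of progress, C9-N8 has made 40% of its change in bond order at the transition state, and C6-N3 has made 41% of its change in bond order. The blind forecast that the transition state would be early does not hold: the saddle point is central. Follow the whole path and you find this: along the path C6-N3 and C9-N8 change together, and along the path the bonds change in one stage.

How high is the climb, then? What follows is electronic energy at M06-2X/def2-TZVP on geometries from B3LYP-D3(BJ)/def2-SVP in the gas phase wherever nothing else is named, with each barrier counted from the minimum at the reactant end of the path. For the step as a whole the calculation has a -36.6 kcal/mol reaction energy in electronic energy between the minima at the two ends of the path at M06-2X/def2-TZVP//B3LYP-D3(BJ)/def2-SVP in the gas phase. Now the climb itself. Keeping the structures of the saddle point and of the minima on both sides as B3LYP-D3(BJ)/def2-SVP gave them, the barrier in electronic energy above the minimum at the reactant end of the path in the gas phase is 10.5 kcal/mol at B3LYP-D3(BJ)/def2-SVP, 10.4 kcal/mol at B3LYP/6-31G(d), 9.8 kcal/mol at B3LYP-D3(BJ)/6-31G(d), 14.5 kcal/mol at ωB97X-D/def2-TZVP and 11.7 kcal/mol at M06-2X/def2-TZVP. The blind forecast of 29.0 kcal/mol for the barrier in electronic energy above the minimum at the reactant end of the path at M06-2X/def2-TZVP//B3LYP-D3(BJ)/def2-SVP in the gas phase lies 17.3 kcal/mol over the calculated value.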